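Start with what sits around the reacting atoms. In the sulfine `C[C:7](C)=[S+:2][O-:4]`, C7 carries two methyl groups and is joined to S2, which carries O4. In the alkyne `[CH:9]#[C:3]C[Si](C)(C)C`, the end carbon C9 has a single hydrogen, and the inner carbon C3 carries a methylene group with a trimethylsilyl group on it. The step as drawn is `C[C:7](C)=[S+:2][O-:4].C[Si](C)(C)C[C:3]#[CH:9]>>C[Si](C)(C)C[C:3]1=[CH:9][O:4][S:2][C:7]1(C)C`.

As drawn, from left to right, this step is a 1,3-dipolar cycloaddition of a sulfine (a thiocarbonyl oxide) to an alkyne.

Reading the drawing, C7-C3 and O4-C9 are the two new bonds, and a ring of five atoms closes. C7-S2 drops to a single bond. The C3-C9 triple bond is drawn as a double bond in the product.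

From these structures one would expect the pairing of C7 with C3 to cost something. The forecaster reasoned that two methyl groups on one side and the silylmethyl group on the other would make this the harder of the two possible pairings. The forecaster argued that an alkyne should be a stiffer partner than an alkene. The forecaster judged that a sulfine should be only moderately reactive. The forecaster reasoned that these points should set the height of the barrier. On the energy of the whole step, the forecaster reasoned that two new single bonds would replace two weak pi bonds, and that the sulfur-oxygen single bond and the two methyl groups in the ring would temper the gain.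

Now for energies. Unless something else is named, an energy here is an electronic energy at ωB97M-V/def2-TZVP on geometries from B3LYP-D3(BJ)/def2-SVP in the gas phase, and a barrier is counted from the separated molecules.

The climb for this step comes out as a 25.8 kcal/mol barrier in electronic energy above the separated molecules at ωB97M-V/def2-TZVP//B3LYP-D3(BJ)/def2-SVP in the gas phase. On the height of that climb, the blind forecast of 20.0 kcal/mol for the barrier in electronic energy above the separated molecules at ωB97M-V/def2-TZVP//B3LYP-D3(BJ)/def2-SVP in the gas phase was 5.8 kcal/mol too low.

The two partners can also sit together as a complex, and that gives a second place to start the count. Starting there, the calculation arrives at a 31.3 kcal/mol barrier in electronic energy above the complex of the two partners at ωB97M-V/def2-TZVP//B3LYP-D3(BJ)/def2-SVP in the gas phase. Anyone quoting a barrier for this pair has to say which starting point is meant. Counted from the complex of the two partners the barrier in electronic energy at B3LYP-D3(BJ)/def2-SVP in the gas phase is 8.4 kcal/mol higher than counted from the separated molecules. One caution: in a basis of this size each partner borrows the other's basis functions once the two are close, which lowers the complex and the transition state by a few kcal/mol against the separated molecules (basis-set superposition).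

Now hold the structures fixed and change only the method. Keeping the structures of the saddle point and of the minima on both sides as B3LYP-D3(BJ)/def2-SVP gave them, the barrier in electronic energy above the separated molecules in the gas phase is 15.0 kcal/mol at B3LYP-D3(BJ)/def2-SVP, 18.5 kcal/mol at M06-2X/6-31G(d), 22.8 kcal/mol at ωB97X-D/6-311+G(d,p), 28.5 kcal/mol at ωB97X-D/def2-TZVP and 25.8 kcal/mol at ωB97M-V/def2-TZVP. Method by method, set against B3LYP-D3(BJ)/def2-SVP, M06-2X/6-31G(d)//B3LYP-D3(BJ)/def2-SVP raises the barrier, counted from the separated molecules, by 3.5 kcal/mol, both in electronic energy in the gas phase. Next, set against B3LYP-D3(BJ)/def2-SVP, ωB97X-D/6-311+G(d,p)//B3LYP-D3(BJ)/def2-SVP raises the barrier, counted from the separated molecules, by 7.8 kcal/mol, both in electronic energy in the gas phase. Then, set against B3LYP-D3(BJ)/def2-SVP, ωB97X-D/def2-TZVP//B3LYP-D3(BJ)/def2-SVP raises the barrier, counted from the separated molecules, by 13.5 kcal/mol, both in electronic energy in the gas phase.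

Past the barrier lies the ring product `CC1(C)SOC=C1C[Si](C)(C)C`. The calculation finds a reaction energy in electronic energy between the minima at the two ends of the path at ωB97M-V/def2-TZVP//B3LYP-D3(BJ)/def2-SVP in the gas phase that comes to -37.9 kcal/mol. The geometry's own method has a reaction energy in electronic energy between the minima at the two ends of the path at B3LYP-D3(BJ)/def2-SVP in the gas phase that comes to -46.5 kcal/mol. The other count gives a reaction energy in electronic energy between the separate, relaxed molecules of the two sides at ωB97M-V/def2-TZVP//B3LYP-D3(BJ)/def2-SVP in the gas phase that comes to -43.4 kcal/mol. The blind forecast of -33.0 kcal/mol for the reaction energy in electronic energy between the separate, relaxed molecules of the two sides at ωB97M-V/def2-TZVP//B3LYP-D3(BJ)/def2-SVP in the gas phase was 10.4 kcal/mol too high.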